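`C[CH2:4][C:8]1(O)C(O)[C:7](=O)[CH2:6]1`

In the reactant, C8 carries a hydroxyl group and an ethyl group, attached through its methylene carbon C4, while C7 is a ketone carbonyl carbon. The ring has four members: C8, C6, C7 and a carbon with a second hydroxyl group, which stands between C7 and C8. C6 is a methylene that links C7 to C8 on the other side. The step as drawn is `C[CH2:4][C:8]1(O)C(O)[C:7](=O)[CH2:6]1>>C[CH2:4][C:7](=O)C(O)[C:8](O)=[CH2:6]`. C4-C7 forms. C4-C8 breaks and C7-C6 breaks. C8-C6 rises to a double bond. The ring is open in the drawn product, the ethyl group stands on C7, and C8 keeps its hydroxyl group as an enol carbon.

The forecaster reasoned that the lone pair of the hydroxyl on C8 would loosen C4-C8 and send C4 toward C7. It expected the carbonyl on C7 to take up electron density as C4 approached, and it reasoned that C7 would release C6 once that uptake had advanced. The forecaster concluded that the loosening of C4-C8 would run ahead of the cleavage of C7-C6, and it pictured two stages within one transition state. The forecaster expected a central transition state, with C4 bridging C8 and C7. The forecaster judged that cutting a carbon-carbon single bond would be costly, with nothing charged and no acid or base to help.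

Now to the calculation. What follows is electronic energy at B3LYP-D3(BJ)/def2-SVP in the gas phase wherever nothing else is named, with each barrier counted from the minimum at the reactant end of the path. Charges are IAO charges and bond orders are Wiberg bond orders in the IAO basis. In the calculation, the atoms to watch are C4, C8 and C7: at 25% of the stretch of the path in which the bonds change the electronic energy at B3LYP-D3(BJ)/def2-SVP in the gas phase is 75.9 kcal/mol above the minimum at the reactant end of the path, with C4-C7 at 2.27 Å (bond order 0.11), C4-C8 at 2.26 Å (0.57), C7-C6 at 1.56 Å (0.92).

Where on the way does the saddle point lie? The transition state comes at 51% of the stretch of the path in which the bonds change. The blind forecast that the transition state would be central holds: the three forming and breaking bonds have made 47% of their change in bond order at the transition state, on average: by that measure (under 40% early, over 60% late) it is central; where it lies on the way, in per cent of the stretch, is another measure.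

The height of that saddle point comes to a barrier of 93.8 kcal/mol in electronic energy above the minimum at the reactant end of the path at ωB97M-V/def2-TZVP//B3LYP-D3(BJ)/def2-SVP in the gas phase. The path itself carries a barrier of 91.1 kcal/mol in electronic energy above the minimum at the reactant end of the path at B3LYP-D3(BJ)/def2-SVP in the gas phase. The blind forecast of 44.0 kcal/mol for the barrier in electronic energy above the minimum at the reactant end of the path at B3LYP-D3(BJ)/def2-SVP in the gas phase came out 47.1 kcal/mol too low.

In what sequence do C4-C8 and C7-C6 change? The blind forecast that C4-C8 would change before C7-C6 along the path holds: along the path C7-C6 lags behind C4-C8. C4-C8 reaches half of its change at 31% of the stretch of the path in which the bonds change, and C7-C6 reaches half of its change at 84% of that stretch. The new bond C4-C7 can be set beside the same breaking bond: along the path C4-C7 changes before C7-C6, and C4-C7 is further along than C7-C6 at the transition state. The blind forecast that the path would run in two stages does not hold: along the path the bonds change in one stage.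

Attention then moves to C7-C6: at 75% of the stretch of the path in which the bonds change the electronic energy at B3LYP-D3(BJ)/def2-SVP in the gas phase is 78.7 kcal/mol above the minimum at the reactant end of the path, with C4-C7 at 1.59 Å (bond order 0.91), C4-C8 at 2.78 Å (0.01), C7-C6 at 1.68 Å (0.72). The point at 75% of that stretch is not the path's end: its energy stands 79.4 kcal/mol above the minimum at the product end of the path. The step closes with a -0.7 kcal/mol reaction energy in electronic energy between the minima at the two ends of the path at B3LYP-D3(BJ)/def2-SVP in the gas phase.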